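`N#CC[N:4]=[N+:3]=[N-:7].C[C:6](C)=[CH2:1]>>C[C:6]1(C)[N:7]=[N:3][N:4](CC#N)[CH2:1]1`

`N#CC[N:4]=[N+:3]=[N-:7].C[C:6](CO)=[CH2:1]>>C[C@@:6]1(CO)[N:7]=[N:3][N:4](CC#N)[CH2:1]1`

The pair shown is made of two reactions of a single class: from left to right as drawn, a 1,3-dipolar cycloaddition of an azide to an alkene each time.

The azide on the left-hand side is the same in both reactions: a chain N4, N3, N7 with a cyanomethyl group on N4, a positive formal charge on N3 and a negative one on N7. The alkene partner shares its core as well: a methylene carbon, C1, double-bonded to C6, and a methyl group on C6. In the methyl member, C6 carries a second methyl group. In the hydroxymethyl member, C6 carries a hydroxymethyl group in that place. The right-hand side of each reaction is a single molecule with a ring of five atoms: C1, C6, N7, N3 and N4. That ring has two bonds that the left-hand side lacks, N4-C1 and N7-C6. C1-C6 drops to a single bond, N4-N3 drops to a single bond, and the formal charges are gone. The one changed group stands directly on C6, an atom whose bonds change, on both sides: on the alkene carbon at the left and on the ring carbon at the right. Its oxygen sits on the group's own carbon, two bonds from C6. The hydroxymethyl member's product is drawn as one of two mirror forms at C6.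

Right-hand side less left-hand side, taken between the separate, relaxed molecules of the two sides: that is either member's reaction energy; neither the kind of energy nor the medium changes: each number is an electronic reaction energy in the gas phase; lower means further towards the negative; at 1.0 kcal/mol or less apart, two reaction energies are too close to call; structures are not part of the comparison: reactants and products are those optimised at B3LYP-D3(BJ)/def2-SVP for both levels.

The reaction energies at B3LYP/def2-SVP are -25.1 kcal/mol (the methyl member) and -27.6 kcal/mol (the hydroxymethyl member): a difference of 2.5 kcal/mol, and the hydroxymethyl member lies lower.

The methyl member has a reaction energy of -31.8 kcal/mol at B3LYP-D3(BJ)/def2-SVP, the hydroxymethyl member one of -34.3 kcal/mol; the two differ by 2.5 kcal/mol, with the hydroxymethyl member the lower.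

The difference, the hydroxymethyl member's reaction energy less the methyl member's, is itself a reaction energy: that of a formal exchange, the hydroxymethyl member's reaction run forwards and the methyl member's run backwards.

The methyl member's reaction energy shifts by -6.7 kcal/mol between B3LYP/def2-SVP and B3LYP-D3(BJ)/def2-SVP; the hydroxymethyl member's shifts by -6.7 kcal/mol; the difference is -2.5 kcal/mol both times: unchanged to the tenth.

Within the class (490 counted pairs from 505 reactions), signs aside, the median is 7.2 kcal/mol for a reaction energy's shift and 0.7 kcal/mol for a difference's change, and 1.2 kcal/mol bounds the change in eight pairs out of ten; ranking is possible at B3LYP/def2-SVP for 353 pairs: at B3LYP-D3(BJ)/def2-SVP the ranking comes out the same in 310, opposite in none, too close to call in 43; this pair is part of that count.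

For one more pair from the class, estimate the difference at B3LYP-D3(BJ)/def2-SVP by the one at B3LYP/def2-SVP; eight times out of ten the two lie within 1.2 kcal/mol; in 310 of the 353 ranked pairs the lower member stays the same; for a single reaction energy the median shift is 7.2 kcal/mol, two times the difference's 0.7 kcal/mol or more; the accuracy of either level is not what these counts test.

The rule holds exactly here: the difference is the same to the tenth at both settings; at B3LYP/def2-SVP as at B3LYP-D3(BJ)/def2-SVP, the lower reaction energy belongs to the hydroxymethyl member.

How often such an estimate holds was counted on some computed cases of the class; for further cases it may hold less often.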